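Bonds to make and break, read from the drawing `C[C:6]#[CH:3].c1coc(O[BH:1]Oc2ccco2)c1>>C[C:6](=[CH2:3])[B:1](Oc1ccco1)Oc1ccco1`: C6-B1 and C3-H1 are to be made, and B1-H1 is to be broken.

As drawn, from left to right, this step is a hydroboration of an alkyne by a free monomeric borane, boron and hydrogen adding to one side over four centres.

On the left stand two molecules. The alkyne is propyne, a chain of three carbons, with its triple bond between C3 and C6. C3 is the end carbon and carries one hydrogen of its own. C6 is the inner carbon and carries the methyl group. In the borane, B1 has three single bonds: one to H1 and one to each of two oxygen atoms. Each of those oxygens leads on to a furan ring, a five-membered ring with one oxygen in it and two double bonds, and is tied to the ring carbon right next to that ring oxygen.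

On the right stands one molecule, which holds all the atoms of the two on the left. H1 has passed from B1 to C3, and C3 now carries two hydrogens as a methylene end. B1 has three neighbours on this side as well: C6 and the two oxygens. C6 also has three neighbours: the methyl carbon, B1 and C3. C6-C3 is drawn triple on the left and double on the right. The two carbons of the alkyne differ, and the drawing sets boron on the one with the methyl group, which leaves both hydrogens of the product's alkene on the other carbon.

Each reaction energy is taken between the separate, relaxed molecules of the two sides; the comparison is of electronic energies in the gas phase; one set of geometries, optimised at B3LYP-D3(BJ)/def2-SVP, serves both levels.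

At B3LYP-D3(BJ)/def2-SVP this step's reaction energy is -50.3 kcal/mol; at ωB97M-V/def2-TZVP it is -46.2 kcal/mol: the reaction energy shifts by +4.1 kcal/mol.

Within the class, over 155 counted steps, the shift has a median of +3.7 kcal/mol, eight of ten from +2.9 kcal/mol to +4.3 kcal/mol; this step, one of those counted, lies inside that span.

With a further step of this class in hand, its reaction energy at B3LYP-D3(BJ)/def2-SVP plus 3.7 kcal/mol stands for the one at ωB97M-V/def2-TZVP, give or take 0.8 kcal/mol (how far that span reaches from its median); the margin tells how well the one level can stand in for the other in this class, not how accurate either is.

Worked on this step, -50.3 kcal/mol plus 3.7 kcal/mol makes -46.6 kcal/mol; the calculation at ωB97M-V/def2-TZVP has -46.2 kcal/mol, a gap of 0.4 kcal/mol, inside the margin; the rule aside, 4.1 kcal/mol separates the value at B3LYP-D3(BJ)/def2-SVP from the value at ωB97M-V/def2-TZVP.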